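How does this sulfine join the alkene, and do its new bonds come in one after the other?

We begin at the reactant end of the path, with each structure as drawn: `C/[CH:6]=[S+:9]/[O-:4].O=C(c1ccco1)[CH:5]=[CH2:8]>>C[C@@H:6]1[S:9][O:4][C@H:5](C(=O)c2ccco2)[CH2:8]1`

As drawn, from left to right, this step is a 1,3-dipolar cycloaddition of a sulfine (a thiocarbonyl oxide) to an alkene.

Read the left side atom by atom. In the sulfine, C6 carries a methyl group and a hydrogen and is doubly bonded to S9. S9 bears the formal positive charge and is also bonded to O4, which bears the formal negative charge. The chain therefore has two outer atoms, C6 and O4. In the alkene, C8 is the methylene end, and C5 carries a hydrogen and the carbonyl group with the furan ring on it.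

Now read the right side. C6 is bonded to C8, and O4 is bonded to C5. Going round, you meet C6, S9, O4, C5 and C8, so the product has a ring of five atoms. Two bonds form, C6-C8 and O4-C5. C6-S9 drops to a single bond, and so does C8-C5.

That leaves three questions for us. Where on the path does the transition state lie? How high is it? And do the two new bonds change together, or one after the other?

We need a way to measure each of these. For the bonds we use lengths and bond orders, and the bond orders are of Wiberg's kind, in the IAO basis. For the energies, what follows is electronic energy at B3LYP-D3(BJ)/def2-SVP in the gas phase wherever nothing else is named, with each barrier counted from the complex of the two partners. The transition state computed for this step is the endo one.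

Now look at the two gaps that must close, C6 to C8 and O4 to C5.

25% into the stretch of the path in which the bonds change, the electronic energy at B3LYP-D3(BJ)/def2-SVP in the gas phase stands at 10.3 kcal/mol above the complex of the two partners; C6-C8 is 2.33 Å long (bond order 0.22), O4-C5 is 2.42 Å long (0.13).

Next we look for the saddle point. The transition state lies at 40% of the stretch of the path in which the bonds change. Judged by how far the bond changes have come, the transition state is early.

How high is that saddle point? The profile along the path has a barrier of 12.4 kcal/mol in electronic energy above the complex of the two partners at B3LYP-D3(BJ)/def2-SVP in the gas phase. Beside it stands a barrier of 21.0 kcal/mol in electronic energy above the complex of the two partners at ωB97M-V/def2-TZVP//B3LYP-D3(BJ)/def2-SVP in the gas phase.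

Which of the two new bonds has come further at that saddle point? C6-C8 is further along than O4-C5 at the transition state.

And over the whole path, do the two keep pace? Along the path O4-C5 lags behind C6-C8. Each bond has its own midpoint to look at. C6-C8 is half changed at 44% of the stretch of the path in which the bonds change. O4-C5 is half changed at 63% of that stretch.

Does the path break into separate stages? The path has a single stage.

Now go on past the saddle point and look at the same two gaps once more.

73% into the stretch of the path in which the bonds change, the electronic energy at B3LYP-D3(BJ)/def2-SVP in the gas phase stands at 3.6 kcal/mol below the complex of the two partners; C6-C8 is 1.68 Å long (bond order 0.89), O4-C5 is 1.98 Å long (0.60). The point at 73% of that stretch is not the path's end: its energy stands 31.4 kcal/mol above the minimum at the product end of the path. The calculation finds a reaction energy in electronic energy between the minima at the two ends of the path at B3LYP-D3(BJ)/def2-SVP in the gas phase that comes to -35.0 kcal/mol. The def2-SVP basis is too small for the bonds of oxidised sulfur. B3LYP-D3(BJ)/def2-SVP puts this step's reaction energy too low: on the same geometries ωB97M-V/def2-TZVP gives -30.2 kcal/mol.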